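The nitrile oxide `C[C:8]#[N+:3][O-:7]` carries a methyl group on its carbon C8, with the formal positive charge on N3 and the formal negative charge on O7. The imine `C[C:1](C)=[N:9]CC#N` carries two methyl groups on its carbon C1 and, on its nitrogen N9, a cyanomethyl group, whose cyano group stands one methylene away from N9. The product side holds one molecule, `C[C:8]1=[N:3][O:7][C:1](C)(C)[N:9]1CC#N`, a five-membered ring made of C8, N3, O7, C1 and N9. The step drawn here, read from left to right, is a 1,3-dipolar cycloaddition of a nitrile oxide to an imine. Two bonds are new on the product side: C8-N9 links the carbon of the nitrile oxide to the nitrogen of the imine, and O7-C1 links the oxygen of the nitrile oxide to the carbon of the imine. No bond between labelled atoms is gone from the drawing. C8-N3, drawn triple in the nitrile oxide, is drawn double in the ring. N9-C1 drops to a single bond. The product carries no formal charge, on N3 and O7 alike, and it contains every atom of both reactants, with no small molecule lost. The two methyl groups make C1 the one ring atom with two substituents outside the ring. For both reaction energies the reactant side's energy is taken off the product side's: a difference between the separate, relaxed molecules of the two sides; the level is B3LYP-D3(BJ)/def2-SVP in the gas phase, for geometries and harmonic frequencies too; the class is one in which two molecules become one. For this step the calculation gives a reaction energy of -41.5 kcal/mol in electronic energy and of -37.4 kcal/mol with zero-point energy: its correction is +4.1 kcal/mol. Every vibration keeps some energy even at absolute zero, its zero-point energy; one molecule made from two has more vibrations than the two had together. Over 22,029 computed steps of every class in which two molecules become one (up to 28 non-hydrogen atoms), the median correction is +4.5 kcal/mol, four in five from +3.4 kcal/mol to +5.6 kcal/mol; for a similar step of a class not counted here: add 4.5 kcal/mol to its electronic reaction energy; margin 1.1 kcal/mol. That margin comes from the classes counted, most of them cycloadditions, and holds less often outside them. Within the class, over 74 counted steps, the correction has its median at +4.1 kcal/mol; +3.5 kcal/mol to +5.0 kcal/mol holds four of five; the step told here stands inside that range. The class's rule gives a further step's reaction energy with zero-point energy as its electronic reaction energy plus 4.1 kcal/mol, give or take 0.9 kcal/mol, as far as that range reaches from the median; the margins told here describe the correction's spread, not the reaction energy's accuracy. On this step the coarser rule gives -37.0 kcal/mol against -37.4 kcal/mol computed: 0.4 kcal/mol apart, inside the coarser rule's margin of 1.1 kcal/mol. The class's rule on this step: -41.5 kcal/mol plus 4.1 kcal/mol gives -37.4 kcal/mol, which is the computed value to the tenth; of the two the class's rule lands nearer.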